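Which bonds have to be made and broken in `C/[N+:3]([CH2-:2])=[CH:1]\C#N.NC(=O)[CH:6]=[CH2:5]>>C[N:3]1[CH2:2][CH2:5][C@@H:6](C(N)=O)[C@H:1]1C#N`?

The step drawn here, read from left to right, is a 1,3-dipolar cycloaddition of an azomethine ylide to an alkene. Two bonds form, C1-C6 and C2-C5, and none breaks. The C6-C5 double bond of the alkene drops to a single bond, and so does the C1-N3 double bond of the ylide. C2-N3 is drawn as a single bond on both sides of the arrow.

What does the ylide bring to the step? In `[CH2-:2]/[N+:3](C)=[CH:1]/C#N`, three reacting atoms lie in a chain: C2, N3 and C1. C2 is a methylene end with two hydrogens and the formal negative charge. N3, in the middle, carries the formal positive charge and a methyl group, and a double bond joins it to C1. C1 bears one hydrogen and a cyano group. The two ends of this chain, C1 and C2, are the atoms that take up the new bonds.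

What does the alkene bring? In `[CH2:5]=[CH:6]C(N)=O`, two atoms react. C5 is a terminal methylene carbon with two hydrogens. C6 bears one hydrogen and an amide group, attached through the carbonyl carbon, and the amide nitrogen has two hydrogens.

Which end meets which? C1, with its cyano group, pairs with C6, with its amide group. C2, the methylene end of the ylide, pairs with C5, the terminal carbon of the alkene.

What is new in the product? In `C[N:3]1[CH2:2][CH2:5][C@@H:6](C(N)=O)[C@H:1]1C#N`, a five-membered ring closes through N3, C2, C5, C6 and C1. The two formal charges are gone, and N3 is a neutral ring nitrogen bearing its methyl group. C2 and C5 are ring methylene carbons, while C1 and C6 are neighbouring ring carbons that bear the cyano and amide groups, each drawn as a stereocentre.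

And the saddle point between them? The transition state of this step has the endo shape, with the amide carbonyl group s-cis to the reacting C6-C5 double bond.

On geometries from B3LYP-D3(BJ)/def2-SVP throughout: electronic energies in the gas phase, with barriers from the complex of the two partners. At B3LYP/def2-SVP the saddle point lies 0.7 kcal/mol below the separated molecules and above the complex to which they first bind, 5.3 kcal/mol below them: the barriers here count from that complex. Keep basis-set superposition in mind: with a double-zeta basis, partners that sit close use each other's basis functions, so the complex and the saddle point both come out a few kcal/mol too low relative to the separated molecules.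

From B3LYP/def2-SVP to B3LYP-D3(BJ)/def2-SVP this step's barrier goes from 4.6 kcal/mol to 3.0 kcal/mol: by -1.6 kcal/mol. Its class, 308 steps computed alike, has a median of -2.1 kcal/mol for that change, with eight of ten from -3.2 kcal/mol to -1.3 kcal/mol: this step lies inside that span. The barrier at B3LYP/def2-SVP with the class's median added came within 1.1 kcal/mol of the barrier at B3LYP-D3(BJ)/def2-SVP in eight of ten or more of these steps: allow for as much on a next step of the class. For this step too the sum came within the allowance: 2.5 kcal/mol, 0.5 kcal/mol from its barrier at B3LYP-D3(BJ)/def2-SVP; taken as it is, the barrier at B3LYP/def2-SVP misses that at B3LYP-D3(BJ)/def2-SVP by 1.6 kcal/mol; this step is itself among the 308 steps counted.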